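I start with what the paths share. Every path begins from the same two molecules, `c1ccc(-[c:1]2[cH:2][cH:7]o[cH:6]2)cc1` and `FC[CH:5]=[O:8]`. In the five-membered ring, C1 carries the phenyl group and is bonded to C2 and C6. C7 is bonded to C2. C5 and O8 are the carbonyl pair of the small molecule.

I commit to the common changes. Two new bonds form in each path, one to C5 and one to O8. C5-O8 drops to a single bond. C1-C2 rises to a double bond. C6-C1 and C2-C7 drop to single bonds. The reacting atoms form a ring of six atoms at each transition state.

Now the fork. I draw the exo meta path: `c1ccc(-[c:1]2[cH:2][cH:7]o[cH:6]2)cc1.FC[CH:5]=[O:8]>>FC[C@@H:5]1[C@@H:6]2O[C@@H:7]([CH:2]=[C:1]2c2ccccc2)[O:8]1`. Here C6-C5 and C7-O8 form. The endo meta path makes the same two bonds and ends at `FC[C@H]1O[C@H]2C=C(c3ccccc3)[C@@H]1O2`. Then the other pairing, the endo para path: `c1ccc(-[c:1]2[cH:2][cH:7]o[cH:6]2)cc1.FC[CH:5]=[O:8]>>FC[C@H:5]1[C@@H:7]2O[C@@H:6]([C:1](c3ccccc3)=[CH:2]2)[O:8]1`. Here C7-C5 and C6-O8 form. The exo para path makes those two bonds as well and ends at `FC[C@H]1O[C@H]2O[C@@H]1C=C2c1ccccc1`. That gives me four names and two pairs of bonds.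

Which barrier goes with which path? I need one convention for the bonds and charges: the charges are IAO charges and the bond orders are of Wiberg's kind, in the IAO basis, at B3LYP-D3(BJ)/def2-SVP. How far have the forming bonds come at each transition state? I take the paths in turn.

Exo meta goes on the page now. The two forming bonds have made 52% of their change in bond order on average at the transition state of the exo meta path. It also shows a synchronicity of 0.72 at the transition state of the exo meta path. Now I need energies. Unless something else is named, an energy here is an electronic energy at ωB97M-V/def2-TZVP on geometries from B3LYP-D3(BJ)/def2-SVP in the gas phase and a barrier is counted from the separated molecules. In the calculation, this path has an 18.1 kcal/mol barrier in electronic energy above the separated molecules at ωB97M-V/def2-TZVP//B3LYP-D3(BJ)/def2-SVP in the gas phase on the exo meta path.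

I move to endo para. The two forming bonds have made 52% of their change in bond order on average at the transition state of the endo para path. I note a synchronicity of 0.79 at the transition state of the endo para path. This path has a 19.4 kcal/mol barrier in electronic energy above the separated molecules at ωB97M-V/def2-TZVP//B3LYP-D3(BJ)/def2-SVP in the gas phase on the endo para path.

Endo meta comes next. The two forming bonds have made 51% of their change in bond order on average at the transition state of the endo meta path. I note a synchronicity of 0.73 at the transition state of the endo meta path. The computed path shows an 18.8 kcal/mol barrier in electronic energy above the separated molecules at ωB97M-V/def2-TZVP//B3LYP-D3(BJ)/def2-SVP in the gas phase on the endo meta path.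

Exo para remains. The two forming bonds have made 51% of their change in bond order on average at the transition state of the exo para path. I note a synchronicity of 0.78 at the transition state of the exo para path. This path comes to a 19.6 kcal/mol barrier in electronic energy above the separated molecules at ωB97M-V/def2-TZVP//B3LYP-D3(BJ)/def2-SVP in the gas phase on the exo para path.

Now I set the two meta paths side by side. The barrier in electronic energy above the separated molecules at ωB97M-V/def2-TZVP//B3LYP-D3(BJ)/def2-SVP in the gas phase of the endo meta path and that of the exo meta path lie 0.7 kcal/mol apart, which counts as about the same. The exo meta path and the endo meta path lie too close to name a winner.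

The two para paths are next. The barrier in electronic energy above the separated molecules at ωB97M-V/def2-TZVP//B3LYP-D3(BJ)/def2-SVP in the gas phase on the endo para path, 19.4 kcal/mol, and that on the exo para path, 19.6 kcal/mol, are about the same. I cross over to compare the two exo paths. The barrier in electronic energy above the separated molecules at ωB97M-V/def2-TZVP//B3LYP-D3(BJ)/def2-SVP in the gas phase on the exo para path, 19.6 kcal/mol, is higher than that on the exo meta path, 18.1 kcal/mol. The series as a whole has a range of 1.5 kcal/mol between the lowest and the highest value of the barrier in electronic energy above the separated molecules at ωB97M-V/def2-TZVP//B3LYP-D3(BJ)/def2-SVP in the gas phase in the series.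

What sets the transition states apart? I ask where each one stands on its path. The transition state is central in all four paths.

I look at charges next. The ring carbon that meets O8 on the exo meta path is C7, and the calculation has a charge of 0.18 e on C7 at the transition state of the exo meta path, beside a charge of -0.51 e on O8. On the endo para path that ring carbon is C6, with a charge of 0.18 e on C6 at the transition state of the endo para path, beside a charge of -0.50 e on O8.

One question remains for the meta paths. Which new bond has come further? At the transition state of the exo meta path, C6-C5 is further along than C7-O8, and at the transition state of the endo meta path, C6-C5 is further along than C7-O8.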